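`[H]/N=[C:9](\C[CH:5]=[O:8])[C:3](=O)[OH:7]`

Let us begin with what stands on the board. C9 carries three groups: the imine nitrogen, the carboxylic acid carbon C3, and a methylene carbon. That methylene carbon is joined to C5, the aldehyde carbon, and C5 bears the aldehyde oxygen O8. On the acid group we mark the hydroxyl oxygen O7 and its hydrogen H7. Here is the whole step as drawn: `[H]/N=[C:9](\C[CH:5]=[O:8])[C:3](=O)[OH:7]>>[H]/N=[C:9]1\C[CH:5]1[OH:8].O=[C:3]=[O:7]`

Let us read the changes off it. On the right stands `[H]/N=[C:9]1\C[CH:5]1[OH:8]`, in which C9, the methylene carbon and C5 make a three-membered ring, with the imine still on C9 and a hydroxyl group on C5. Beside it stands `O=[C:3]=[O:7]`. Two bonds form: C9-C5 and O8-H7. Two bonds break: C3-C9 and O7-H7. C3-O7 rises to a double bond, and C5-O8 drops to a single bond. Counting the reacting atoms C9, C5, O8, H7, O7 and C3, we get a ring of six at the transition state.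

We have a forecaster's reasoning from these structures to hear out. The forecaster reasoned that closing a three-membered ring from an open chain would demand distortion at the methylene carbon and at both termini. The forecaster concluded that the step would be costly despite the loss of carbon dioxide. The forecaster argued that the imine on C9 would weaken C3-C9. The forecaster expected C3-C9 to lengthen first, with H7 moving toward O8 at that stage. The new C9-C5 bond would form only afterwards, since it should need the most reorganization. That would place the transition state late, with C3-C9 largely broken and the ring bond still long. The path should then run in two stages through one saddle point: decarboxylation and proton transfer, then ring closure.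

Now we walk the path with the calculation. Two conventions go on the board. What follows is electronic energy at B3LYP-D3(BJ)/def2-SVP in the gas phase wherever nothing else is named, with each barrier counted from the minimum at the reactant end of the path. The bond orders are of Wiberg's kind, in the IAO basis.

We keep our eyes on four bonds: the two that form, C9-C5 and O8-H7, and the two that break, C3-C9 and O7-H7. Our opening stop on the stretch where these bonds change shows the distance from C5 to C9 and the place of H7 between O7 and O8. At 25% of the stretch of the path in which the bonds change the electronic energy at B3LYP-D3(BJ)/def2-SVP in the gas phase is 49.9 kcal/mol above the minimum at the reactant end of the path, with C9-C5 at 2.10 Å (bond order 0.11), O8-H7 at 1.47 Å (0.16), C3-C9 at 1.99 Å (0.63), O7-H7 at 1.00 Å (0.69).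

Next we ask for the crest of the climb. Where on this stretch does the saddle point sit? The transition state comes at 48% of the stretch of the path in which the bonds change. And how high is it? The climb comes out as a barrier of 68.2 kcal/mol in electronic energy above the minimum at the reactant end of the path at B3LYP-D3(BJ)/def2-SVP in the gas phase. Alongside it stands a barrier of 72.3 kcal/mol in electronic energy above the minimum at the reactant end of the path at ωB97M-V/def2-TZVP//B3LYP-D3(BJ)/def2-SVP in the gas phase. For the height of the saddle point: the blind forecast of 48.0 kcal/mol for the barrier in electronic energy above the minimum at the reactant end of the path at B3LYP-D3(BJ)/def2-SVP in the gas phase lies 20.2 kcal/mol under the calculated value. As to its place along the path, the blind forecast that the transition state would be late does not hold: judged by how far the bond changes have come, the transition state is central.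

Now the sequence of the bonds. Do they change together or one after the other? Each bond gets its own mark on the stretch. C3-C9 is half changed at 41% of the stretch of the path in which the bonds change, and C9-C5 is half changed at 53% of that stretch. For the two bonds to H7, O8-H7 is half changed at 46% of that stretch, and O7-H7 is half changed at 46% of that stretch. O7-H7 and O8-H7 are about equally far along at the transition state. The blind forecast that C3-C9 would change before C9-C5 along the path has the numbers leaning for it: they put C3-C9 ahead, though not by enough on every measure for a firm call.

And the overall shape of the path? The forecast that the path would run in two stages does not hold: the path runs in one stage.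

One stop remains on our walk. We read the same four bonds again, at the point beside the saddle point. At 50% of the stretch of the path in which the bonds change the electronic energy at B3LYP-D3(BJ)/def2-SVP in the gas phase is 68.2 kcal/mol above the minimum at the reactant end of the path, with C9-C5 at 1.94 Å (bond order 0.43), O8-H7 at 1.08 Å (0.54), C3-C9 at 2.22 Å (0.31), O7-H7 at 1.33 Å (0.31). The point at 50% of that stretch is not the path's end: its energy stands 53.5 kcal/mol above the minimum at the product end of the path. The calculation gives a 14.7 kcal/mol reaction energy in electronic energy between the minima at the two ends of the path at B3LYP-D3(BJ)/def2-SVP in the gas phase.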